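`C[c:1]1[n:3][n:4](-c2cccc([N+](=O)[O-])c2)[c:8](=O)[o:5]1`

Two bonds to break, C1-O5 and N4-C8, and none to make between atoms that were apart, in this reaction: `C[c:1]1[n:3][n:4](-c2cccc([N+](=O)[O-])c2)[c:8](=O)[o:5]1>>C[C:1]#[N+:3][N-:4]c1cccc([N+](=O)[O-])c1.O=[C:8]=[O:5]`. The step drawn here, read from left to right, is a loss of carbon dioxide from a 1,3,4-oxadiazol-2(3H)-one to a nitrile imine.

The reactant is a five-membered ring, read round as C1, N3, N4, C8, O5, with O5 closing back onto C1. The two nitrogens are neighbours in the ring, and O5 stands between the two ring carbons. C1 carries the methyl group. N3 carries no substituent. N4 bears the aryl group, a phenyl ring with a nitro group meta to N4. C8 is a carbonyl carbon: besides its ring bonds to N4 and O5, it holds an unlabelled oxygen outside the ring. The ring atoms carry no formal charge as drawn, and the nitro group holds the one pair of formal charges in the molecule.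

C1-O5 and N4-C8 lie on either side of the C8-O5 link, so cutting both opens the ring in two places and gives two separate molecules. One is carbon dioxide, made of C8, O5 and the unlabelled oxygen: C8-O5 rises to a double bond, and C8 now bears two double bonds to oxygen. The other is an open chain. Its C1-N3 link is drawn as a triple bond, with the methyl group as the one substituent on C1. N3 now bears a formal positive charge, and N4, left with the aryl group and its bond to N3, bears a formal negative charge. The methyl group and the nitro-bearing aryl ring are drawn unchanged on both sides.

In this class one molecule passes through the saddle point; level, geometries and harmonic frequencies: B3LYP-D3(BJ)/def2-SVP, gas phase; both barriers count from the reactant at its lowest located minimum. The energy that vibrations keep at absolute zero, the zero-point energy, differs between starting point and saddle point: that difference is added. The barrier goes from 53.0 kcal/mol in electronic energy to 49.4 kcal/mol with zero-point energy: by -3.6 kcal/mol. In the 83 reactions counted for this class the median correction is -3.3 kcal/mol, four in five from -3.6 kcal/mol to -3.0 kcal/mol. Taking 3.3 kcal/mol off the electronic barrier of each of these reactions gave the one with zero-point energy to within 0.3 kcal/mol in at least four cases in five: the margin to keep. What the median correction gives here, 49.7 kcal/mol, misses the computed 49.4 kcal/mol by 0.3 kcal/mol: inside the margin.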